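`Br[c:6]1o[cH:2][cH:1][cH:7]1.FC(F)[CH:4]=[O:8]`

Notes on one swap: the group on C4 of the aldehyde is difluoromethyl in one member and acetoxymethyl in the other, and nothing else differs. Both aldehydes meet the bromofuran `Br[c:6]1o[cH:2][cH:1][cH:7]1`. Drawn with labels, the difluoromethyl reaction is `Br[c:6]1o[cH:2][cH:1][cH:7]1.FC(F)[CH:4]=[O:8]>>FC(F)[C@@H:4]1[C@H:2]2O[C@:6](Br)([CH:7]=[CH:1]2)[O:8]1` and the acetoxymethyl reaction is `Br[c:6]1o[cH:2][cH:1][cH:7]1.CC(=O)OC[CH:4]=[O:8]>>CC(=O)OC[C@@H:4]1[C@H:2]2O[C@:6](Br)([CH:7]=[CH:1]2)[O:8]1`.

Reading the drawing: C4 is the carbonyl carbon, and it gains a bond. The swapped group therefore sits directly on a reacting atom. Two bonds form. C2-C4 joins that carbon to the ring carbon carrying hydrogen next to the ring oxygen, and C6-O8 joins the carbonyl oxygen to the ring carbon carrying bromine. C4-O8 drops to a single bond. C2-C1 and C7-C6 each drop to a single bond, and C1-C7 rises to a double bond.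

Open questions for later me: how high is the barrier with each group? Which of the two new bonds has come further in each member? Does the group on C4 change that answer? Where does each reaction end?

Energies next. Unless something else is named, barriers are counted from the separated molecules and given in electronic energy, in the gas phase, at ωB97M-V/def2-TZVP//B3LYP-D3(BJ)/def2-SVP. With that settled, from the difluoromethyl member to the acetoxymethyl member the barrier in electronic energy above the separated molecules at ωB97M-V/def2-TZVP//B3LYP-D3(BJ)/def2-SVP in the gas phase goes up by 4.3 kcal/mol, from 17.4 kcal/mol to 21.7 kcal/mol.

Now the saddle points, one member at a time. The difluoromethyl member has its reacting atoms in a ring of six atoms, and its transition state is endo. The acetoxymethyl member has a ring of six atoms too, and its transition state is endo.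

For talking about bond progress, the bond orders are of Wiberg's kind, in the IAO basis, at B3LYP-D3(BJ)/def2-SVP. The new bond on the swapped carbon comes up for inspection now: has C2-C4 come further than C6-O8? In the calculation, at the transition state of the difluoromethyl member, C6-O8 is less advanced than C2-C4. Turning to the other group, C2-C4 is further along than C6-O8 at the transition state of the acetoxymethyl member.

How do the two members look when the actual sizes are set beside each other, bond by bond? Here the two members are about the same in the C2-C4 distance, the C6-O8 distance, the mean share of their change in bond order that the two forming bonds have made and the synchronicity, all at the transition state. And the place of the saddle point along the path? In the computed paths, the transition state is central in both members.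

Now the far end of the path, with the relaxed products. There the reaction energy in electronic energy between the separate, relaxed molecules of the two sides at ωB97M-V/def2-TZVP//B3LYP-D3(BJ)/def2-SVP in the gas phase for the difluoromethyl member, -5.4 kcal/mol, is lower than that for the acetoxymethyl member, -2.7 kcal/mol.

To close, the two barriers once again: the barrier in electronic energy above the separated molecules at B3LYP-D3(BJ)/def2-SVP in the gas phase for the difluoromethyl member, 15.4 kcal/mol, is lower than that for the acetoxymethyl member, 19.4 kcal/mol.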